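`CC(=O)[C:7]#[N+:3][N-:1]C.C[C:6](c1ccoc1)=[O:8]`

Start with the ring of five reacting atoms at the saddle point of this step: C7, N3, N1, C6 and O8. Where do they come from? Read the reaction as drawn: `CC(=O)[C:7]#[N+:3][N-:1]C.C[C:6](c1ccoc1)=[O:8]>>CC(=O)[C:7]1=[N:3][N:1](C)[C@:6](C)(c2ccoc2)[O:8]1`. Three of them, the chain C7, N3 and N1, belong to `C[N-:1][N+:3]#[C:7]C(C)=O`. There C7 carries an acetyl group, N1 carries a methyl group, N3 has the formal plus charge and N1 the formal minus charge. The other two are the carbon C6 and the oxygen O8 of the carbonyl group in `C[C:6](=[O:8])c1ccoc1`, and C6 also bears a methyl group and a furan ring.

What has to happen? Each end of the chain has to reach one end of the carbonyl group. Two bonds form: C7-O8 and N1-C6. You will see C7-N3 drawn triple in the reactant and double in `CC(=O)[C:7]1=[N:3][N:1](C)[C@:6](C)(c2ccoc2)[O:8]1`, and O8-C6 drops to a single bond. As drawn, from left to right, this step is a 1,3-dipolar cycloaddition of a nitrile imine to a carbonyl group.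

The saddle point and the minima on both sides were optimised at B3LYP-D3(BJ)/def2-SVP, and every other level in this case is a single point on those geometries. So two questions are open. How high is the saddle point? And how much does that height differ from one level to another?

The level is B3LYP-D3(BJ)/def2-SVP in the gas phase, the energies are given in electronic energy and a barrier is counted from the separated molecules, unless something else is named. Your starting number is a barrier that comes to 1.9 kcal/mol above the separated molecules, in electronic energy at B3LYP-D3(BJ)/def2-SVP in the gas phase. There is a second way to count, and it gives a barrier that comes to 11.0 kcal/mol above the complex of the two partners, in electronic energy at B3LYP-D3(BJ)/def2-SVP in the gas phase. Counted from the complex of the two partners the barrier in electronic energy at B3LYP-D3(BJ)/def2-SVP in the gas phase is 9.1 kcal/mol higher than counted from the separated molecules. The depth of the complex is no sharp number here: in a double-zeta basis close partners borrow each other's basis functions, and that lowers both the complex and the transition state by a few kcal/mol against the separated molecules.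

Now leave the geometry's own level and turn to the single points. What does the next level give? You get a barrier that comes to 1.9 kcal/mol above the separated molecules, in electronic energy at PBE0-D3(BJ)/def2-SVP//B3LYP-D3(BJ)/def2-SVP in the gas phase. This level has a second number as well, a barrier that comes to 10.2 kcal/mol above the complex of the two partners, in electronic energy at PBE0-D3(BJ)/def2-SVP//B3LYP-D3(BJ)/def2-SVP in the gas phase. And the third level? Here you read a barrier that comes to 9.7 kcal/mol above the separated molecules, in electronic energy at M06-2X/def2-TZVP//B3LYP-D3(BJ)/def2-SVP in the gas phase.

Now go to the other end of the path, where the new ring is closed in the product. What is the energy of the whole step? The geometry's own level gives a reaction energy that comes to -46.1 kcal/mol between the separate, relaxed molecules of the two sides, in electronic energy at B3LYP-D3(BJ)/def2-SVP in the gas phase. Beside it stands a reaction energy that comes to -54.3 kcal/mol between the separate, relaxed molecules of the two sides, in electronic energy at PBE0-D3(BJ)/def2-SVP//B3LYP-D3(BJ)/def2-SVP in the gas phase. The third level completes the set with a reaction energy that comes to -49.4 kcal/mol between the separate, relaxed molecules of the two sides, in electronic energy at M06-2X/def2-TZVP//B3LYP-D3(BJ)/def2-SVP in the gas phase.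

Back to the saddle point, and to your second question. How large is the shift for each single point, taken in the order you have just met them? From B3LYP-D3(BJ)/def2-SVP to PBE0-D3(BJ)/def2-SVP//B3LYP-D3(BJ)/def2-SVP the barrier, counted from the separated molecules, moves by 0.0 kcal/mol: the two values count as about the same; both barriers are in electronic energy in the gas phase. Now the remaining level. With B3LYP-D3(BJ)/def2-SVP as the reference, M06-2X/def2-TZVP//B3LYP-D3(BJ)/def2-SVP gives a barrier, counted from the separated molecules, that is 7.8 kcal/mol higher, in electronic energy in the gas phase.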